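`C/[CH:7]=[N+:1](/C)[O-:6].COC(=O)OC[C:5]#[CH:8]>>COC(=O)OC[C:5]1=[CH:8][C@H:7](C)[N:1](C)[O:6]1`

`C/[CH:7]=[N+:1](/C)[O-:6].c1cc(C[C:5]#[CH:8])co1>>C[C@H:7]1[N:1](C)[O:6][C:5](Cc2ccoc2)=[CH:8]1`

Each of the two reactions drawn here, read from left to right, is a 1,3-dipolar cycloaddition of a nitrone to an alkyne.

The nitrone is the same in the methoxycarbonyloxy member and the 3-furyl member: C7 carries a hydrogen and a methyl group and is double-bonded to N1, N1 carries a second methyl group and a formal positive charge, and O6, bound to N1, carries a formal negative charge. The alkyne in each member is terminal, with a hydrogen on C8 and a methylene carbon on C5. The same two bonds form in both reactions: C7-C8 and O6-C5. No bond is drawn as breaking. C7-N1 drops to a single bond, and C8-C5, a triple bond in the alkyne, is drawn as a double bond in the product. The one change lies on the methylene carbon. In the methoxycarbonyloxy member it bears the methoxycarbonyloxy group, bound through an oxygen atom; in the 3-furyl member it bears the 3-furyl group, an oxygen-containing five-membered ring bound through a ring carbon. Either group sits one atom away from C5, an atom that gains a bond. Each product is a five-membered ring of N1, O6, C5, C8 and C7, with the methylene carbon and its group on C5.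

Two barriers that lie 1.0 kcal/mol or less apart count as too close to call; for either member a barrier is the height above the separated molecules; electronic energy and the gas phase hold for every barrier here; the geometries come from B3LYP-D3(BJ)/def2-SVP for both levels.

At B3LYP/def2-SVP, the methoxycarbonyloxy member has a barrier of 12.7 kcal/mol and the 3-furyl member one of 15.4 kcal/mol; the methoxycarbonyloxy member's is the lower by 2.7 kcal/mol.

The methoxycarbonyloxy member comes to a barrier of 5.7 kcal/mol at B3LYP-D3(BJ)/def2-SVP, the 3-furyl member to one of 7.5 kcal/mol: the methoxycarbonyloxy member has the lower one, by 1.8 kcal/mol.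

The barriers move by -7.0 kcal/mol for the methoxycarbonyloxy member and by -7.9 kcal/mol for the 3-furyl member between B3LYP/def2-SVP and B3LYP-D3(BJ)/def2-SVP; the gap between the two, counted as the 3-furyl member's barrier less the methoxycarbonyloxy member's, changes from +2.7 kcal/mol to +1.8 kcal/mol, by 0.9 kcal/mol.

Among 266 counted pairs that 274 reactions of the class form, barriers move by 7.4 kcal/mol in the median, gaps by 0.6 kcal/mol, each taken without its sign; in eight of ten pairs the gap moves by 1.1 kcal/mol at most; the order that is called at B3LYP/def2-SVP, in 181 pairs, stands at B3LYP-D3(BJ)/def2-SVP in 157, is turned round in 2 and is too close to call in 22; this pair is among those counted.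

Where a further pair of the class comes in, the gap at B3LYP/def2-SVP stands for the gap at B3LYP-D3(BJ)/def2-SVP, give or take 1.1 kcal/mol in eight cases of ten; against a gap's 0.6 kcal/mol, a barrier's own median move is 7.4 kcal/mol: twice as much or more; what is counted is how the change of level carries through a pair, not the error of either level.

The gap of this pair moves by 0.9 kcal/mol, which lies within the 1.1 kcal/mol of eight in ten; and the order stands: the lower barrier is the methoxycarbonyloxy member's at B3LYP/def2-SVP and at B3LYP-D3(BJ)/def2-SVP.

How often such an estimate holds was counted on some computed cases of the class; for further cases it may hold less often.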